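Right, structures before anything else. The step as drawn is `CO[C:2](=[O:1])[CH-:3][N+:7]#[C:5]c1ccccc1F>>CO[c:2]1[o:1][c:5](-c2ccccc2F)[n:7][cH:3]1`. I start on the left side. C3 carries one hydrogen and the formal minus charge. Its other two neighbours are N7 and C2. N7 carries the formal plus charge and is drawn with a triple bond to C5. C5 bears the aryl group, a phenyl ring with fluorine on the carbon next to the point of attachment. C2 is the carbonyl carbon of the methyl ester group, with a double bond to O1 and a single bond to the methoxy oxygen. So the chain runs O1, C2, C3, N7, C5, and its two ends are O1 and C5.

As drawn, from left to right, this step is a ring closure of a C-acyl nitrile ylide to an oxazole.

Now the right side. The ring there has five atoms: one oxygen, one nitrogen and three carbons. The methoxy group stays on C2. The aryl group stays on C5. C3 keeps its hydrogen. C5-O1 forms, and this new bond closes the ring. I write it down as the bond to watch. One convention for the bonds: by bond order is meant the Wiberg bond order in the IAO basis, by charge the IAO charge. C2-O1 drops to a single bond. C3-C2 gains double-bond character. C5-N7 stands triple on the left and as a ring bond on the right. The drawing gives me the atoms and the bonds and stops there.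

I need the path now, and I take it from the reactant end. For all that comes, unless the sentence names something else, read every energy as electronic energy at B3LYP-D3(BJ)/def2-SVP in the gas phase and every barrier as measured from the minimum at the reactant end of the path. The path has a single stage.

Where does the transition state lie? The transition state lies at 38% of the stretch of the path in which the bonds change.

How high is the barrier? The climb comes out as a 6.9 kcal/mol barrier above the minimum at the reactant end of the path, in electronic energy at B3LYP-D3(BJ)/def2-SVP in the gas phase. Beside it stands a 6.3 kcal/mol barrier above the minimum at the reactant end of the path, in electronic energy at ωB97M-V/def2-TZVP//B3LYP-D3(BJ)/def2-SVP in the gas phase. I write both down and move on.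

How far has C5-O1 come at the saddle point? At the transition state the forming bond stands at 20% of its change in bond order; under 40% counts as early and over 60% as late, so it is early; the per cent of the stretch measures something else, the place on the way.

I stay on C5-O1 and move along the path. 49% of the way along the stretch of the path in which the bonds change, the electronic energy at B3LYP-D3(BJ)/def2-SVP in the gas phase lies 6.5 kcal/mol above the minimum at the reactant end of the path; C5-O1 measures 2.11 Å (bond order 0.33).

Where on the stretch does C5-O1 reach the midpoint of its change? C5-O1 reaches half of its change at 66% of the stretch of the path in which the bonds change.

Then C5-O1 again. 99% of the way along the stretch of the path in which the bonds change, the electronic energy at B3LYP-D3(BJ)/def2-SVP in the gas phase lies 13.1 kcal/mol below the minimum at the reactant end of the path; C5-O1 measures 1.46 Å (bond order 0.96). From the point at 99% of that stretch the energy has 7.4 kcal/mol yet to fall to the minimum at the product end of the path. The calculation gives a reaction energy of -20.5 kcal/mol between the minima at the two ends of the path, in electronic energy at B3LYP-D3(BJ)/def2-SVP in the gas phase.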